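The bonds to be made and broken are named on the labelled atoms of `O=[S@@:6]1[CH2:7][C:2](c2cccc(C(F)(F)F)c2)=[CH:9][CH2:5][O:3]1>>O=[S:6]=[O:3].FC(F)(F)c1cccc([C:2](=[CH2:7])[CH:9]=[CH2:5])c1`: C7-S6 and C5-O3 have to break. As drawn, from left to right, this step is a retro-hetero-Diels-Alder loss of sulfur dioxide from a sultine to a diene. The reactant is one neutral molecule built on a ring of six atoms as drawn: S6 is bonded to C7 and to O3, C7 to C2, C2 to C9 by the ring's double bond, C9 to C5, and C5 to O3. S6 is a stereogenic centre, drawn with a defined configuration, and it carries a second oxygen outside the ring, doubly bonded and unlabelled. C7 and C5 are methylene carbons, C7 standing between S6 and C2, C5 between C9 and O3. C9 bears one hydrogen. The ring's single substituent stands on C2: a phenyl ring with a trifluoromethyl group in the meta position relative to C2. Both bonds that break are ring bonds, and S6 and O3 are bonded to each other, so the ring opens on both sides of that link and the two atoms leave as one molecule. Four other bonds change their order, and no bond forms between atoms that were apart. One product is sulfur dioxide, in which O3-S6 rises to a double bond and S6 bears two doubly bonded oxygens. The four carbons remain one chain: C7-C2 rises to a double bond, C9-C5 rises to a double bond, and C2-C9 drops to a single bond. C7 and C5 are now terminal methylene ends, and C2 still bears the aryl group. At the saddle point the reacting atoms form a ring of six atoms, and the shape of the transition state is exo. Both barriers are electronic energies in the gas phase, counted from the reactant at its lowest located minimum, on geometries from B3LYP-D3(BJ)/def2-SVP. -4.7 kcal/mol: by so much this step's barrier moves from B3LYP-D3(BJ)/def2-SVP, 21.0 kcal/mol, to B3LYP-D3(BJ)/def2-TZVP, 16.3 kcal/mol. Of its class 78 steps are computed alike: for them that move has a median of -4.6 kcal/mol, and eight of ten lie between -5.3 kcal/mol and -3.2 kcal/mol: this step lies inside that span. In eight of ten or more of these steps the class's median, added to the barrier at B3LYP-D3(BJ)/def2-SVP, gave the barrier at B3LYP-D3(BJ)/def2-TZVP to within 1.4 kcal/mol: on a next step of the class computed alike allow for that much. For this step too the sum came within the allowance: 16.4 kcal/mol, 0.1 kcal/mol from its barrier at B3LYP-D3(BJ)/def2-TZVP.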